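The groups on and next to the reacting atoms can be read off the drawing of the step: `C=C[C:9]#[N+:2][O-:5].COC(=O)C1=CC(=O)[CH:3]=[CH:4]C1=O>>C=C[C:9]1=[N:2][O:5][C@H:4]2C(=O)C(C(=O)OC)=CC(=O)[C@@H:3]12`. The step drawn here, read from left to right, is a 1,3-dipolar cycloaddition of a nitrile oxide to an alkene.

The nitrile oxide `C=C[C:9]#[N+:2][O-:5]` carries a vinyl group on C9, and C9 is joined by a triple bond to N2. N2 bears a formal positive charge and is bonded to O5, which bears a formal negative charge. The alkene partner `COC(=O)C1=CC(=O)[CH:3]=[CH:4]C1=O` is a six-membered ring with two ketone carbonyl groups opposite each other, and its reacting double bond is C3-C4, where each carbon bears one hydrogen. A ketone carbonyl carbon stands on each of C3 and C4, and the two sides of the ring differ beyond it. The carbonyl carbon on C4 is bonded to a ring carbon bearing the methyl ester group, and the carbonyl carbon on C3 is bonded to a ring carbon bearing hydrogen. Two bonds form: C9-C3 joins the vinyl-bearing carbon to the alkene, and O5-C4 joins the oxygen to the alkene carbon on the ester-bearing side of the ring. C3-C4 drops to a single bond. C9-N2, triple in the reactant, is drawn as a double bond in the product, where N2 and O5 carry no formal charges. The new ring of C9, N2, O5, C4 and C3 shares C3-C4 with the six-membered ring, and C3 and C4 are drawn as stereocentres.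

The geometries are those optimised in the gas phase, and a solvent model enters by single-point energies on them; each barrier stands above the separated molecules; barriers are told in electronic energy, at B3LYP-D3(BJ)/def2-SVP. For this step a barrier of 3.6 kcal/mol in the gas phase stands beside one of 4.5 kcal/mol in a conductor-like polarizable continuum model of toluene: the change of medium shifts the barrier by +0.9 kcal/mol. Taking the 1,540 counted steps of the class together, the shifts centre on a median of +0.9 kcal/mol, with eight of ten inside +0.5 kcal/mol to +1.5 kcal/mol; this step, itself counted, lies within that span. Should a further step of the class come up, add 0.9 kcal/mol to its barrier in the gas phase to estimate the one in the conductor-like model of toluene; that estimate has a margin of 0.6 kcal/mol, the span's greatest distance from the median; the margin speaks of the shift alone and leaves open whether the continuum model is right; more than half of the median shift is margin here (0.6 kcal/mol of 0.9 kcal/mol): the direction carries to a further step, the size much less so. For the step at hand, 3.6 kcal/mol plus 0.9 kcal/mol gives 4.5 kcal/mol, the very value computed in the conductor-like model of toluene, to the tenth; the barrier in the gas phase, left as it is, lies 0.9 kcal/mol from the value computed in the conductor-like model of toluene.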